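`O=[S@:2]1[CH2:5][C:6](F)=[CH:3][CH2:9][O:1]1`

I start with the ring. Six atoms carry all the change: O1, S2, C5, C6, C3 and C9. In `O=[S@:2]1[CH2:5][C:6](F)=[CH:3][CH2:9][O:1]1` they are also the six atoms of the drawn ring. S2 bears an oxygen outside the ring. C6 bears the fluorine.

Now the products: `O=[S:2]=[O:1]` and `F[C:6](=[CH2:5])[CH:3]=[CH2:9]`. I compare them with the reactant, bond by bond. S2 is joined to C5 on one side. O1 is joined to C9 on the other. In the products sulfur and oxygen leave as one molecule, and the four carbons stay as another. So two bonds break: C5-S2 breaks, and C9-O1 breaks. No new bond forms.

The remaining ring bonds shift. C5-C6 rises to a double bond. C3-C9 rises to a double bond. C6-C3 drops to a single bond. O1-S2 rises to a double bond. Around the ring that is six bonds changed. The shape at the saddle point is a ring of six reacting atoms, exo.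

My questions are these. Do the bonds change in one go or in separate phases? Where on the path does the transition state lie? How long are the two breaking bonds there? How high is the barrier?

I need conventions before I read anything. For bonding, the bond orders are of Wiberg's kind, in the IAO basis and the charges are IAO charges. For the heights, energies are given in electronic energy at B3LYP-D3(BJ)/def2-SVP in the gas phase, unless something else is named, and a barrier is counted from the minimum at the reactant end of the path.

Now I walk the path from the reactant end. I look at the two bonds to be cut, near the start of the stretch. 2% into the stretch of the path in which the bonds change, the electronic energy at B3LYP-D3(BJ)/def2-SVP in the gas phase stands at 3.4 kcal/mol above the minimum at the reactant end of the path; C5-S2 is 1.92 Å long (bond order 0.78), C9-O1 is 1.45 Å long (0.91).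

I commit to that picture and ask about the course of the whole path. According to the calculation, along the path the bonds change in one stage.

Next I want a marker for each breaking bond on its own. On the sulfur side, C5-S2 is half changed at 48% of the stretch of the path in which the bonds change. On the oxygen side, C9-O1 is half changed at 47% of that stretch.

Now the top. Where is it? In the computed path, the transition state lies at 51% of that stretch. And judged by how far the bond changes have come, the transition state is central.

What do the two bonds look like in the middle of the stretch? I keep my eye on the same two distances and the same two bond orders. 50% into the stretch of the path in which the bonds change, the electronic energy at B3LYP-D3(BJ)/def2-SVP in the gas phase stands at 19.4 kcal/mol above the minimum at the reactant end of the path; C5-S2 is 2.30 Å long (bond order 0.42), C9-O1 is 1.93 Å long (0.43).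

That leaves the height. The path itself has a barrier in electronic energy above the minimum at the reactant end of the path at B3LYP-D3(BJ)/def2-SVP in the gas phase that comes to 19.4 kcal/mol. On the same geometries the second method yields a barrier in electronic energy above the minimum at the reactant end of the path at ωB97M-V/def2-TZVP//B3LYP-D3(BJ)/def2-SVP in the gas phase that comes to 24.7 kcal/mol.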